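Notes to self on the carboxyl shift in `[O:1]=[CH:9][NH:7][C:8](=O)O`, going to `[H]/N=C/OC(=O)O`.

The forecaster thought of an acyl-type group hopping across an amide unit. Reading the drawn structures: the carboxyl carbon C8 sits on N7 at the start and on the formyl oxygen O1 at the end. C8-O1 forms and N7-C8 breaks. Within the formamide part, N7-C9 rises to a double bond and C9-O1 drops to a single bond. The reacting atoms N7, C8, O1 and C9 close a ring of four atoms at the transition state, with C8 as the bridge between nitrogen and oxygen.

How the forecast went from there. The forecaster reasoned that a four-centred migration should be costly. It reasoned that the angles at C8 would be forced away from both a planar carboxyl shape and a tetrahedral one. The forecaster argued that the conjugation of N7 with the formyl group would have to be given up while the new bond was still incomplete. It thought that the electrophilic character of C8 might help somewhat, and that the departing nitrogen could carry some negative charge next to the formyl group. The forecaster judged that this help would leave the basic cost in place, and it guessed its barrier on those grounds. On geometry, the forecaster pictured C8 as a roughly symmetric bridge, so it expected the forming bond to be fairly advanced and the breaking bond to be clearly stretched. The forecaster concluded that the transition state should be called central.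

Now the calculation, geometry before energy. For reference, it gives N7-C8 at 1.40 Å at the reactant end of the path and C8-O1 at 1.38 Å at the product end of the path. The saddle point shows lengths of 1.71 Å for C8-O1 and 1.82 Å for N7-C8 at the transition state. A convention to keep in mind for what comes next: charges are IAO charges and bond orders are Wiberg bond orders in the IAO basis, at B3LYP-D3(BJ)/def2-SVP. The calculation gives a bond order of 0.51 for C8-O1 at the transition state and a bond order of 0.47 for N7-C8. Inside the formamide part it gives a bond order of 1.61 for N7-C9 and a bond order of 1.32 for C9-O1. As for the sequence, along the path N7-C8 and C8-O1 change together, and the path runs in one stage. In terms of progress, on average the two forming and breaking bonds stand at 55% of their change in bond order at the transition state. On charges, the calculation gives N7 with a charge of -0.34 e at the reactant end of the path and then N7 with a charge of -0.41 e at the transition state.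

How high is the climb? Convention for energies: unless something else is named, an energy here is an electronic energy at M06-2X/def2-TZVP on geometries from B3LYP-D3(BJ)/def2-SVP in the gas phase, and a barrier is counted from the minimum at the reactant end of the path. The calculation gives a barrier of 47.1 kcal/mol in electronic energy above the minimum at the reactant end of the path at M06-2X/def2-TZVP//B3LYP-D3(BJ)/def2-SVP in the gas phase. For the step as a whole it gives a reaction energy of 18.1 kcal/mol in electronic energy between the minima at the two ends of the path at M06-2X/def2-TZVP//B3LYP-D3(BJ)/def2-SVP in the gas phase.

Verdicts, item by item. On the energy, the blind forecast of 40.0 kcal/mol for the barrier in electronic energy above the minimum at the reactant end of the path at M06-2X/def2-TZVP//B3LYP-D3(BJ)/def2-SVP in the gas phase came out 7.1 kcal/mol too low. On the new bond, the blind forecast of 1.90 Å for C8-O1 at the transition state came out 0.19 Å too long. On the old bond, the forecast of 1.85 Å for N7-C8 came out 0.03 Å too long, which counts as a hit. On where the saddle point lies, the blind forecast that the transition state would be central holds: the saddle point is central.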